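`C/[CH:7]=[CH:3]/[CH-:9][N+:8](c1ccc(C#N)cc1)=[CH2:6]>>C[C@H:7]1[CH2:6][N:8](c2ccc(C#N)cc2)[CH:9]=[CH:3]1`

`COc1cccc([N+:8](=[CH2:6])[CH-:9]/[CH:3]=[CH:7]/C)c1>>COc1cccc([N:8]2[CH2:6][C@H:7](C)[CH:3]=[CH:9]2)c1`

Each of the two reactions drawn here, read from left to right, is a 1,5-electrocyclisation of a C-vinyl azomethine ylide.

The 4-cyanophenyl member and the 3-methoxyphenyl member share the same reacting chain of five atoms. A methylene end, C6, is double-bonded to the positively charged N8. N8 is joined to C9, which carries the formal negative charge, and C9 is joined to C3. C3 is double-bonded to C7, and C7 bears a methyl group. Each starting molecule is therefore an open chain with an aryl ring on N8.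

In both reactions the two ends of the chain join: C6-C7 forms and closes the ring. N8-C6 drops to a single bond, C3-C7 drops to a single bond, and C9-C3 rises to a double bond. The drawings show no bond breaking outright.

The one change lies on the aryl ring. N8 stands next to C6, an atom that gains a bond, and the ring sits on N8. The 4-cyanophenyl member has a cyano group on the ring carbon opposite N8. The 3-methoxyphenyl member has a methoxy group at a meta position. Either group sits further off, on a ring whose atoms neither gain nor lose a bond.

Each product is a neutral dihydropyrrole: a five-membered ring of N8, C6, C7, C3 and C9, with the aryl ring on N8 and the methyl group on the stereocentre C7.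

The numbers compared are barriers at B3LYP-D3(BJ)/def2-SVP in the gas phase; both members' barriers are counted from the reactant at its lowest located minimum; both kinds of energy are computed on one set of geometries, optimised at B3LYP-D3(BJ)/def2-SVP, with the harmonic frequencies from there; gaps of 1.0 kcal/mol or less are left uncalled; a zero-point-corrected energy holds the electronic energy and the zero-point energy of the harmonic vibrations.

The 4-cyanophenyl member comes to a barrier of 8.4 kcal/mol in electronic energy, the 3-methoxyphenyl member to one of 9.5 kcal/mol; between the two lies a gap of 1.1 kcal/mol, the 4-cyanophenyl member being the lower.

The 4-cyanophenyl member's barrier stands at 8.7 kcal/mol and the 3-methoxyphenyl member's at 9.8 kcal/mol in the zero-point-corrected energy; the 4-cyanophenyl member's is the lower by 1.1 kcal/mol.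

From electronic energy to the zero-point-corrected energy the 4-cyanophenyl member's barrier moves by +0.3 kcal/mol and the 3-methoxyphenyl member's by +0.3 kcal/mol; the gap, the 3-methoxyphenyl member's barrier less the 4-cyanophenyl member's, stays at +1.1 kcal/mol: unchanged to the tenth.

For the 154 pairs counted in this class, which 112 reactions make up, the median size of a barrier's move is 0.2 kcal/mol, that of a gap's move 0.1 kcal/mol; 0.3 kcal/mol or less is the move of eight gaps in ten; 79 of the pairs have a gap that is called in electronic energy: in the zero-point-corrected energy the order is kept in 78 of these, turned round in none and too close to call in 1; this pair is among those counted.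

As for a further pair of this class, the gap in electronic energy carries over to the zero-point-corrected energy as it is, within 0.3 kcal/mol in eight cases of ten; a single barrier is another matter: its median move, 0.2 kcal/mol, is at least twice the gap's, 0.1 kcal/mol; these numbers leave aside how near the harmonic treatment comes to the truth.

Worked on this pair: a move of 0.0 kcal/mol, within the allowance of 0.3 kcal/mol; the pair's order holds: the 4-cyanophenyl member has the lower barrier in electronic energy and in the zero-point-corrected energy.

How often such an estimate holds was counted on some computed cases of the class; for further cases it may hold less often.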